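The task is to follow the reaction `C[C:4](C)=[C:7]=O.C[C:6]#[C:3]C#N>>C[C:4]1(C)[C:7](=O)[C:3](C#N)=[C:6]1C` from its reactant end to its product end and to state where the transition state lies, how high the barrier stands and how the bonds change along the way.

Two bonds have to be made, C4-C6 and C7-C3, and none has to break outright: C4-C7, drawn double, drops to a single bond, and C3-C6, drawn triple, becomes a double bond. In `C[C:4](C)=[C:7]=O`, C4 is the carbon that carries two methyl groups and C7 is the central carbon, joined to C4 and to the oxygen. In `C[C:6]#[C:3]C#N`, C6 carries a methyl group and C3 carries the cyano group. The new bonds join C4 to the carbon with the methyl group and C7 to the carbon with the cyano group. The ring of `C[C:6]1=[C:3](C#N)[C:7](=O)[C:4]1(C)C` has four atoms. In it, C7 keeps its oxygen as a carbonyl group, C3 its cyano group, C6 its methyl group and C4 both of its methyl groups. The step drawn here, read from left to right, is a [2+2] cycloaddition of a ketene with an alkyne to a cyclobutenone.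

For the energies, barriers are counted from the complex of the two partners; unless something else is named they are given in electronic energy, in the gas phase, at B3LYP-D3(BJ)/def2-SVP. The bond orders are of Wiberg's kind, in the IAO basis.

Look at the pairs C4 and C6, and C7 and C3: at 2% of the stretch of the path in which the bonds change the electronic energy at B3LYP-D3(BJ)/def2-SVP in the gas phase is 20.4 kcal/mol above the complex of the two partners, with C4-C6 at 2.88 Å (bond order 0.02), C7-C3 at 2.29 Å (0.09). Where does the transition state lie on this stretch? The transition state comes at 21% of the stretch of the path in which the bonds change. The climb to it comes out as a barrier of 31.8 kcal/mol in electronic energy above the complex of the two partners at B3LYP-D3(BJ)/def2-SVP in the gas phase. Beside it stands a barrier of 35.5 kcal/mol in electronic energy above the complex of the two partners at ωB97M-V/def2-TZVP//B3LYP-D3(BJ)/def2-SVP in the gas phase.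

How far have the bond changes come at that saddle point? Judged by how far the bond changes have come at the transition state, 37% on average (under 40% early, over 60% late), the transition state is early; the per cent of the stretch says where it lies on the way, which is another measure. Which of the two new bonds has come further there? At the transition state, C4-C6 is less advanced than C7-C3. Do C7-C3 and C4-C6 change together or one after the other? Along the path C7-C3 changes before C4-C6. The path has a single stage. At what point of the stretch does each new bond reach half of its change? C7-C3 reaches half of its change at 20% of the stretch of the path in which the bonds change, and C4-C6 reaches half of its change at 52% of that stretch.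

The bonds to look at next are again C4-C6 and C7-C3. At 25% of the stretch of the path in which the bonds change the electronic energy at B3LYP-D3(BJ)/def2-SVP in the gas phase is 31.5 kcal/mol above the complex of the two partners, with C4-C6 at 2.69 Å (bond order 0.25), C7-C3 at 1.66 Å (0.64). The point at 25% of that stretch is not the path's end: its energy stands 70.5 kcal/mol above the minimum at the product end of the path. The step comes with a -39.0 kcal/mol reaction energy in electronic energy between the minima at the two ends of the path at B3LYP-D3(BJ)/def2-SVP in the gas phase.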